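The step as drawn is `CS(=O)(=O)[N:4]=[N+:3]=[N-:5].[CH2:6]=[CH2:7]>>CS(=O)(=O)[N:4]1[N:3]=[N:5][CH2:7][CH2:6]1`. N4 carries the methanesulfonyl group, bound through its sulfur. N3 stands in the middle of the azide chain with a formal positive charge, and N5 stands at the open end with a formal negative charge. C6 and C7 carry hydrogens and nothing else.

Comparing the two sides, N4-C6 and N5-C7 are new bonds, and N4, N3, N5, C7 and C6 make up a ring of five atoms in the product. C6-C7 drops to a single bond, and N4-N3 drops to a single bond.

As drawn, from left to right, this step is a 1,3-dipolar cycloaddition of an azide to an alkene.

How high is the barrier of this step? And how many numbers can one saddle point carry?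

The plain electronic energy comes first. Throughout this account, energies are given in electronic energy at ωB97M-V/def2-TZVP//B3LYP-D3(BJ)/def2-SVP in the gas phase and a barrier is counted from the separated molecules, unless something else is named. The calculation finds a barrier that comes to 18.6 kcal/mol above the separated molecules, in electronic energy at ωB97M-V/def2-TZVP//B3LYP-D3(BJ)/def2-SVP in the gas phase.

What happens once zero-point energy enters? The step then has a barrier that comes to 20.3 kcal/mol above the separated molecules, in electronic energy with zero-point energy at ωB97M-V/def2-TZVP//B3LYP-D3(BJ)/def2-SVP in the gas phase. At B3LYP-D3(BJ)/def2-SVP in the gas phase, electronic energy with zero-point energy in place of electronic energy raises the barrier, counted from the separated molecules, by 1.7 kcal/mol.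

Where does enthalpy place it? The step shows a barrier that comes to 19.3 kcal/mol above the separated molecules, in enthalpy at ωB97M-V/def2-TZVP//B3LYP-D3(BJ)/def2-SVP in the gas phase. At B3LYP-D3(BJ)/def2-SVP in the gas phase, enthalpy in place of electronic energy moves the barrier, counted from the separated molecules, by 0.7 kcal/mol: the two values count as about the same.

And free energy? The harmonic treatment yields a barrier that comes to 31.3 kcal/mol above the separated molecules, in free energy (harmonic, 1 atm) at ωB97M-V/def2-TZVP//B3LYP-D3(BJ)/def2-SVP in the gas phase. At B3LYP-D3(BJ)/def2-SVP in the gas phase, free energy (harmonic, 1 atm) in place of electronic energy raises the barrier, counted from the separated molecules, by 12.7 kcal/mol.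

What does the treatment of the low modes do to that figure? Handling them by Grimme's scheme yields a barrier that comes to 31.5 kcal/mol above the separated molecules, in free energy (low modes after Grimme, 1 atm) at ωB97M-V/def2-TZVP//B3LYP-D3(BJ)/def2-SVP in the gas phase.

One choice remains within the free energy. A standard state is the fixed reference concentration to which the free energy of each dissolved species is referred. With the harmonic treatment, this choice yields a barrier that comes to 29.4 kcal/mol above the separated molecules, in free energy (harmonic, 1 M) at ωB97M-V/def2-TZVP//B3LYP-D3(BJ)/def2-SVP in the gas phase. With Grimme's scheme, the step has a barrier that comes to 29.6 kcal/mol above the separated molecules, in free energy (low modes after Grimme, 1 M) at ωB97M-V/def2-TZVP//B3LYP-D3(BJ)/def2-SVP in the gas phase.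

What becomes of the electronic barrier when the structures stay fixed and the method of calculating the energy changes? Level after level on the same structures (the saddle point and the minima on both sides, from B3LYP-D3(BJ)/def2-SVP), the barrier in electronic energy above the separated molecules in the gas phase reads 12.5 kcal/mol at B3LYP-D3(BJ)/def2-SVP, 15.9 kcal/mol at B3LYP-D3(BJ)/def2-TZVP, 20.5 kcal/mol at M06-2X/def2-TZVP, 12.3 kcal/mol at PBE0-D3(BJ)/def2-SVP and 18.6 kcal/mol at ωB97M-V/def2-TZVP.

Each of these values can also be set against the level of the geometry. For the wider basis, from B3LYP-D3(BJ)/def2-SVP to B3LYP-D3(BJ)/def2-TZVP//B3LYP-D3(BJ)/def2-SVP the barrier, counted from the separated molecules, rises by 3.4 kcal/mol; both barriers are in electronic energy in the gas phase. For a different functional with that wider basis, from B3LYP-D3(BJ)/def2-SVP to M06-2X/def2-TZVP//B3LYP-D3(BJ)/def2-SVP the barrier, counted from the separated molecules, rises by 8.0 kcal/mol; both barriers are in electronic energy in the gas phase. Within the smaller basis, from B3LYP-D3(BJ)/def2-SVP to PBE0-D3(BJ)/def2-SVP//B3LYP-D3(BJ)/def2-SVP the barrier, counted from the separated molecules, moves by 0.2 kcal/mol: the two values count as about the same; both barriers are in electronic energy in the gas phase.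

What does a surrounding continuum do to the barrier? The barrier, counted from the separated molecules, rises by 1.2 kcal/mol on the way from the gas phase into a conductor-like polarizable continuum model of acetonitrile, at B3LYP-D3(BJ)/def2-SVP, in electronic energy. With a second model of that solvent, the barrier, counted from the separated molecules, moves by 0.6 kcal/mol on the way from the gas phase into the SMD (solvation model based on density) continuum model of acetonitrile, at B3LYP-D3(BJ)/def2-SVP, in electronic energy: the two values count as about the same. With a third continuum, the barrier, counted from the separated molecules, moves by 0.7 kcal/mol on the way from the gas phase into a conductor-like polarizable continuum model of toluene, at B3LYP-D3(BJ)/def2-SVP, in electronic energy: the two values count as about the same.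

Where does the step lead?

The path shows a -22.1 kcal/mol reaction energy between the minima at the two ends of the path, in electronic energy at B3LYP-D3(BJ)/def2-SVP in the gas phase.

The step has a -27.3 kcal/mol reaction energy between the minima at the two ends of the path, in electronic energy at ωB97M-V/def2-TZVP//B3LYP-D3(BJ)/def2-SVP in the gas phase.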